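`C[C:4]([CH3:2])=[CH:5][CH-:8][N+:7]#[C:6]c1cc(F)cc(F)c1>>C[C:4](=[CH2:2])/[CH:5]=[CH:8]\[N:7]=[CH:6]\c1cc(F)cc(F)c1`

`C[C:4]([CH3:2])=[CH:5][CH-:8][N+:7]#[C:6]C#N>>C[C:4](=[CH2:2])/[CH:5]=[CH:8]\[N:7]=[CH:6]\C#N`

As drawn, from left to right, either reaction is a [1,6] shift of hydrogen from a methyl group, cis to the dipole on the far carbon of the vinyl group, to the nitrile carbon of a C-vinyl nitrile ylide, giving a 2-azatriene.

The reacting chain is the same in the 3,5-difluorophenyl member and the cyano member. Two methyl groups sit on C4, and one of them is C2, which carries H2. C4 is double-bonded to C5, and C5 is singly bonded to C8. C8 carries one hydrogen and the formal minus charge. It is bonded to N7, which carries the formal plus charge and is triple-bonded to C6.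

The same bonds change in both reactions. H2-C2 breaks and H2-C6 forms, which takes the hydrogen from the methyl carbon at one end of the chain to the nitrile carbon at the other. C2-C4 rises to a double bond, C4-C5 drops to a single bond, and C5-C8 rises to a double bond. The second methyl group on C4 stays as drawn.

The one group that differs sits directly on C6, an atom that gains a bond in this reaction. In the 3,5-difluorophenyl member, C6 carries a benzene ring with a fluorine at each of the two positions meta to C6. In the cyano member, C6 carries a cyano group.

The products are uncharged azatrienes. C2 ends as a terminal methylene on C4, and C6 ends with the former H2, its own group and a double bond to N7.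

Gaps of 1.0 kcal/mol or less are left uncalled; the zero of both barriers is the reactant at its lowest located minimum; each structure is the one optimised at B3LYP-D3(BJ)/def2-SVP, whatever the level of its energy; electronic energy and the gas phase apply to every barrier here.

The 3,5-difluorophenyl member's barrier stands at 12.4 kcal/mol and the cyano member's at 13.5 kcal/mol at B3LYP-D3(BJ)/def2-SVP: the 3,5-difluorophenyl member has the lower barrier, by 1.1 kcal/mol.

For the 3,5-difluorophenyl member the barrier at B3LYP-D3(BJ)/def2-TZVP is 14.0 kcal/mol, for the cyano member it is 14.4 kcal/mol, a gap of 0.4 kcal/mol: too close to call.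

With the change of level the 3,5-difluorophenyl member's barrier moves by +1.6 kcal/mol and the cyano member's by +0.9 kcal/mol; the gap between the two, counted as the cyano member's barrier less the 3,5-difluorophenyl member's, changes from +1.1 kcal/mol to +0.4 kcal/mol, by 0.7 kcal/mol.

Among 123 counted pairs that 113 reactions of the class form, a barrier's move has a median size of 1.3 kcal/mol, a gap's move one of 0.3 kcal/mol, and eight of ten gaps move by no more than 0.6 kcal/mol; taken over the 40 pairs whose gap is called at B3LYP-D3(BJ)/def2-SVP: the same order at B3LYP-D3(BJ)/def2-TZVP in 31, the other order in none, too close to call in 9; this pair is one of those counted.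

With a further pair of the class in view, what the gap is at B3LYP-D3(BJ)/def2-SVP serves as the estimate at B3LYP-D3(BJ)/def2-TZVP, and eight of ten stay within 0.6 kcal/mol of that; a single barrier is another matter: its median move, 1.3 kcal/mol, is at least twice the gap's, 0.3 kcal/mol; what is counted is what the change of level does to a pair's gap, not the error of either level.

With 0.7 kcal/mol, the move of this pair's gap lies beyond the allowance of 0.6 kcal/mol; the order of the two is called at B3LYP-D3(BJ)/def2-SVP and too close to call at B3LYP-D3(BJ)/def2-TZVP.

How often such an estimate holds was counted on some computed cases of the class; for further cases it may hold less often.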